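Reading `Brc1ccc([N+:7]([CH-:8][CH:5]=[CH2:6])=[CH2:2])cc1>>Brc1ccc([N:7]2[CH:8]=[CH:5][CH2:6][CH2:2]2)cc1`, the bond to make is C2-C6, between the two methylene ends, and the bonds that have to give up their double bond are N7-C2 and C5-C6; each of these drops to a single bond. As drawn, from left to right, this step is a 1,5-electrocyclisation of a C-vinyl azomethine ylide.

The molecule on the left is an open chain with two formal charges: a plus charge on N7 and a minus charge on C8. N7 is tied to its methylene carbon C2 by a double bond. C8 carries the vinyl group, in which C5 is the inner carbon and C6 the terminal methylene. N7 also bears a phenyl ring with bromine para to the nitrogen. The two carbons that join, C2 and C6, each carry two hydrogens and no other group, while C8 and C5 carry one hydrogen each.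

The molecule on the right is neutral, and it contains a new five-membered ring made up of N7, C8, C5, C6 and C2, with nitrogen as the ring's one heteroatom. C8-C5, a single bond on the left, rises to a double bond, and this double bond stands on the ring next to N7. Both formal charges are gone on the product side.

The two reaction energies told here are taken between the reactant and the product, each at its lowest located minimum, as the product side's energy less the reactant side's; everything here is at B3LYP-D3(BJ)/def2-SVP in the gas phase, the geometries and harmonic frequencies too; the class is one in which one molecule becomes another. This step has an electronic reaction energy of -43.2 kcal/mol; with zero-point energy it stands at -40.7 kcal/mol: a correction of +2.5 kcal/mol. Every vibration keeps some energy even at absolute zero, its zero-point energy; as many molecules leave as entered, and what changes is how stiff the vibrations are. Across all classes, over 14,077 computed steps in which one molecule becomes another (none larger than 26 non-hydrogen atoms), the corrections have their median at 0.0 kcal/mol; -0.9 kcal/mol to +1.8 kcal/mol holds four in five; where no class is known, nothing is added to the electronic reaction energy; keep a margin of 1.8 kcal/mol. Among 124 counted steps of this class the median correction is +2.1 kcal/mol; +1.8 kcal/mol to +2.5 kcal/mol holds four in five; the step told here stands at the upper end of that range. With the class known, add 2.1 kcal/mol to a further step's electronic reaction energy to get the one with zero-point energy, with a margin of 0.4 kcal/mol (how far that range reaches from its median); a margin here is on the correction alone, not on the reaction energy's own accuracy. Worked on this step, the rule by the count of molecules keeps -43.2 kcal/mol; computed: -40.7 kcal/mol; 2.5 kcal/mol apart, outside the count's margin of 1.8 kcal/mol. Worked with the class's median, -43.2 kcal/mol plus 2.1 kcal/mol comes to -41.1 kcal/mol, 0.4 kcal/mol from the computed -40.7 kcal/mol, inside the class's margin of 0.4 kcal/mol; the nearer estimate is the class's.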